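What does the step `N#Cc1ncn(C)c1/N=C/c1c(OC[CH:4]=[CH2:8])[c:5]c(cc1O)O>>C(/c1c(cc(O)[c:5]2[CH2:8][CH:4]COc21)O)=N\c1n(C)cnc1C#N` cost in energy? What happens here is an attack of an aryl radical on an allyl group that makes a six-membered ring. In the reactant, C5 is the ring carbon with the open valence, bonded to a carbon bearing a hydroxyl group and to the carbon bearing the ether oxygen. From that oxygen a chain runs through a methylene group to C4 and on to the terminal carbon C8, with a double bond between C4 and C8. One bond forms, C8-C5, and none breaks as drawn. C8-C4 becomes a single bond, and the radical centre of the product is C4. The new ring holds C5, the oxygen-bearing ring carbon, the ether oxygen, the methylene group, C4 and C8. How far apart are C5 and C8 in the transition state, and how long is C8-C4 there? The optimised structure shows C8-C5 measuring 2.34 Å at the transition state and C8-C4 at 1.34 Å in the transition structure. The reactant has C8-C4 measuring 1.32 Å in the path's first minimum. The product carries C8-C4 at 1.48 Å at the product end and C8-C5 at 1.51 Å at the path's product end. What energy does the closure demand, and where does the step finish? The source of both energies and geometries is a neural network potential named OrbMol v2. For the energies, gas-phase electronic energy is meant, measured from the starting minimum. The calculation gives a barrier that comes to 5.9 kcal/mol. Computed for the whole step is a reaction energy that comes to -42.6 kcal/mol from the first minimum to the last. The path was traced from one initial conformer. The potential imitates ωB97M-V/def2-TZVPD.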